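`[H]/N=[CH:6]/[C:7](C)(O)[CH:4]=[CH2:2]`

Question: how does the shift of C6 from C7 to C2 in `[H]/N=[CH:6]/[C:7](C)(O)[CH:4]=[CH2:2]` run along its path, where does the transition state lie, and how high is the barrier?

Read the structures as drawn. C7 is a carbon with four substituents: a methyl group, a hydroxyl group, the vinyl unit that begins at C4, and C6. C6 is the carbon of an imine and carries one hydrogen; its nitrogen is doubly bonded to it and bears a hydrogen as well. C4 is doubly bonded to the terminal methylene carbon C2. In the product `[H]/N=[CH:6]/[CH2:2]/[CH:4]=[C:7](\C)O` the imine carbon sits on C2. The bond C7-C6 breaks and the bond C2-C6 forms. C7-C4 rises to a double bond, and C2-C4 drops to a single bond. The hydroxyl group and the methyl group then stand on a double bond, and the imine group is drawn unchanged. The reacting atoms C2, C4, C7 and C6 form a ring of four atoms at the transition state.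

From the structures alone, the forecaster reasoned that a compact shift of a carbon group across three carbons would lack good orbital overlap. It reasoned that the old bond to C6 should therefore stretch a long way before the new contact could develop. The forecaster pictured two radical-like partners, and it thought that the hydroxyl and methyl groups would stabilise the allylic one and the nitrogen the other. The barrier was expected to be eased by these groups yet kept up by the missing pericyclic route. The forecaster concluded that the breaking bond would change before the forming one, that the path would run in two stages through one transition state, and that this transition state would be central.

Now the path itself, from the reactant end onward. Two conventions come beforehand: barriers are counted from the minimum at the reactant end of the path; unless something else is named they are given in electronic energy, in the gas phase, at B3LYP-D3(BJ)/def2-SVP, and charges are IAO charges and bond orders are Wiberg bond orders in the IAO basis.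

The thing to watch on the climb is the position of C6 between its old partner C7 and its new partner C2. 26% into the stretch of the path in which the bonds change, the electronic energy at B3LYP-D3(BJ)/def2-SVP in the gas phase stands at 57.8 kcal/mol above the minimum at the reactant end of the path; C2-C6 is 2.16 Å long (bond order 0.21), C7-C6 is 1.76 Å long (0.64).

Where is the top of the path? The transition state comes at 44% of the stretch of the path in which the bonds change. Regarding that location, the blind forecast that the transition state would be central holds: judged by how far the bond changes have come, the transition state is central. The calculation finds there a barrier in electronic energy above the minimum at the reactant end of the path at B3LYP-D3(BJ)/def2-SVP in the gas phase that comes to 66.8 kcal/mol. A single-point energy on the same geometries yields a barrier in electronic energy above the minimum at the reactant end of the path at ωB97M-V/def2-TZVP//B3LYP-D3(BJ)/def2-SVP in the gas phase that comes to 69.7 kcal/mol. On the height, the blind forecast of 42.0 kcal/mol for the barrier in electronic energy above the minimum at the reactant end of the path at B3LYP-D3(BJ)/def2-SVP in the gas phase lies 24.8 kcal/mol under the calculated value.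

Do the two bonds to C6 change one by one? For the old bond, C7-C6 is half changed at 36% of the stretch of the path in which the bonds change, and for the new one, C2-C6 is half changed at 49% of that stretch. As to the sequence, the blind forecast that C7-C6 would change before C2-C6 along the path has the numbers leaning in its favour: they put C7-C6 ahead, though not by enough on every measure for a firm call. The forecast that the path would run in two stages does not hold: the path runs in one stage.

What remains is to look at the same two distances close to the product end of the stretch, where C6 has arrived at the former methylene carbon. 98% into the stretch of the path in which the bonds change, the electronic energy at B3LYP-D3(BJ)/def2-SVP in the gas phase stands at 38.2 kcal/mol above the minimum at the reactant end of the path; C2-C6 is 1.53 Å long (bond order 0.97), C7-C6 is 2.39 Å long (0.07).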